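Look at `COC[C:4]([CH2:7][O:1][CH:8]=[CH2:9])=[CH2:3]` as drawn. O1 sits between two carbons: C8, the oxygen-bound carbon of a vinyl group, and C7, a methylene. C7 is bonded to C4, an alkene carbon, and the other end of that alkene is the terminal methylene C3. C4 also carries a methoxymethyl group, so the one substituent on the reacting atoms stands on that carbon. Beyond the chain itself, C7, C3, C8 and C9 carry only hydrogens.

The change needed is written out in `COC[C:4]([CH2:7][O:1][CH:8]=[CH2:9])=[CH2:3]>>COC[C:4](=[CH2:7])[CH2:3][CH2:9][CH:8]=[O:1]`. C9-C3 forms and O1-C7 breaks. C8-O1 rises to a double bond and C7-C4 rises to a double bond, while C9-C8 and C4-C3 drop to single bonds. The result is `[CH2:7]=[C:4]([CH2:3][CH2:9][CH:8]=[O:1])COC`, with an aldehyde at one end of the chain, a terminal methylene at C7 and the methoxymethyl group still on C4.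

So the fork here is in shape alone. O1, C7, C4, C3, C9 and C8 form a ring of six atoms at the transition state, and the two paths go by the names chair and boat. Each makes and breaks the bonds just listed.

The forecaster reasoned that the chair would stagger the six atoms and that the boat would suffer eclipsing between them. It judged that the methoxymethyl group on C4 would act about equally in both shapes. It reasoned that the hydrogens on C8 and C9 would add no further penalty to the boat. The forecaster thought that the flexible group would stand too far from the forming C9-C3 bond to shift the balance. The gap would then be the plain difference between chair and boat, with no bias from the substituent. The forecaster expected that the chair path would have the lower barrier.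

For the energies, unless something else is named, an energy here is an electronic energy at ωB97M-V/def2-TZVP on geometries from B3LYP-D3(BJ)/def2-SVP in the gas phase, and a barrier is counted from the reactant at its lowest located minimum. The blind forecast that the chair path would have the lower barrier holds: the barrier in electronic energy above the reactant at its lowest located minimum at ωB97M-V/def2-TZVP//B3LYP-D3(BJ)/def2-SVP in the gas phase on the boat path, 36.7 kcal/mol, is higher than that on the chair path, 33.2 kcal/mol. As to the size of the margin, the blind forecast of 5.5 kcal/mol for the gap by which the chair path would lie below the other, both barriers taken in electronic energy above the reactant at its lowest located minimum at ωB97M-V/def2-TZVP//B3LYP-D3(BJ)/def2-SVP in the gas phase, came out 2.0 kcal/mol too large, which counts as a hit. The chair path is favoured over the boat path, of the paths computed, and the barrier in electronic energy above the reactant at its lowest located minimum at ωB97M-V/def2-TZVP//B3LYP-D3(BJ)/def2-SVP in the gas phase of the boat path lies 3.5 kcal/mol above that of the chair path.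

What sets the two saddle points apart? The charges are IAO charges and the bond orders are of Wiberg's kind, in the IAO basis, at B3LYP-D3(BJ)/def2-SVP. Take the bond that breaks and the bond that forms on each path in turn. For the chair, O1-C7 is further along than C9-C3 at the chair transition state, and for the boat, O1-C7 is further along than C9-C3 at the boat transition state. Placed along the reaction, the transition state is central in both paths. Across the reacting ring, the two paths are about the same in the mean share of their change in bond order that the two forming and breaking bonds have made, the charge on O1, the charge on C7, the charge on C3 and the synchronicity, all at the transition state.

One charge does differ. C9 is the carbon that takes up the new bond to C3. The charge on C9 at the boat transition state, -0.34 e, is more negative than that at the chair transition state, -0.31 e.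

Both paths arrive at one and the same product, and the reaction energy in electronic energy between the separate, relaxed molecules of the two sides at ωB97M-V/def2-TZVP//B3LYP-D3(BJ)/def2-SVP in the gas phase on the chair path, -19.0 kcal/mol, and that on the boat path, -19.0 kcal/mol, are about the same. For a second look at the two transition states, the barrier in electronic energy above the reactant at its lowest located minimum at B3LYP-D3(BJ)/def2-SVP in the gas phase on the boat path, 30.9 kcal/mol, is higher than that on the chair path, 28.0 kcal/mol.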